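The reacting atoms of `COC/[CH:1]=[CH:8]/[CH:9]=[CH:4]\[CH:5]=[C:7]=O>>COC[C@H:1]1[CH:8]=[CH:9][CH:4]=[CH:5][C:7]1=O` are C1 and C7. C7 is the ketene carbon that bears the oxygen; it is doubly bonded to that oxygen and to C5, and carries no hydrogen. C1 stands at the other end of the chain, with one hydrogen, a methoxymethyl group and a double bond to C8. As drawn, from left to right, this step is a six-electron ring closure of a dienylketene to a cyclohexa-2,4-dienone.

The reactant is an open chain of six carbons, in the sequence C1, C8, C9, C4, C5, C7, and its carbon-carbon double bonds are C1-C8, C4-C9 and C5-C7. The double bond C4-C9 is drawn cis, with C8 and C5 on one side; C1-C8 is drawn trans, with the methoxymethyl group and C9 on opposite sides. The product is a cyclohexadienone, whose six-membered ring holds those six carbons. On the product side, C7-C1 is the one new bond, and no bond is gone. C5-C4 and C9-C8 each rises to a double bond; C7-C5, C4-C9 and C8-C1 each drops to a single bond. C7 is a ring ketone carbon. C1 is a stereocentre, drawn with one configuration, and its four partners are hydrogen, the methoxymethyl group, C8 and C7.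

The energies are electronic, in the gas phase; the geometries come from B3LYP-D3(BJ)/def2-SVP and stay the same at both levels; by reaction energy is meant the difference between the reactant and the product, each at its lowest located minimum. For this step the calculation gives a reaction energy of -24.5 kcal/mol at B3LYP-D3(BJ)/def2-SVP and of -20.9 kcal/mol at B3LYP-D3(BJ)/def2-TZVP; that is a shift of +3.6 kcal/mol. Within the class, over 127 counted steps, the median shift is +3.3 kcal/mol and eight of ten fall between +2.5 kcal/mol and +4.2 kcal/mol; this step is among those counted and lies inside that span. For a further step in this class, the reaction energy at B3LYP-D3(BJ)/def2-TZVP is estimated as the one at B3LYP-D3(BJ)/def2-SVP plus 3.3 kcal/mol, give or take 0.9 kcal/mol, as far as that span reaches from the median; that margin is on the change of level alone. On this step: -24.5 kcal/mol plus 3.3 kcal/mol gives -21.2 kcal/mol, where B3LYP-D3(BJ)/def2-TZVP gives -20.9 kcal/mol; the difference, 0.3 kcal/mol, is inside the margin.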